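`C[N+:9](C)([CH2:3][CH3:6])[CH-:2][c:7]1ncco1`

What has to happen to the bonds H6-C2, H6-C6 and C3-N9 in `C[N+:9](C)([CH2:3][CH3:6])[CH-:2][c:7]1ncco1>>[CH2:6]=[CH2:3].C[N:9](C)[CH2:2][c:7]1ncco1`?

The step drawn here, read from left to right, is an alpha',beta elimination of a free ammonium ylide over five centres, the ylide carbon taking the beta hydrogen, giving an alkene and a tertiary amine.

Take the bonds by their labels. H6-C2 forms and H6-C6 breaks, so H6 passes from C6 to C2. C3-N9 breaks as well, and C6-C3 rises to a double bond.

Now the molecules. The reactant is the ylide `[CH3:6][CH2:3][N+:9](C)(C)[CH-:2][c:7]1ncco1`, neutral overall, with a formal positive charge on N9 and a formal negative charge on C2. N9 bears four carbons: two methyl groups, C3 of an ethyl group, and C2. In that ethyl group C3 is the methylene end and C6 the methyl end, and H6 is one of the three hydrogens on C6. C2 carries one hydrogen and is joined to C7 of an oxazole, a five-membered ring of three carbons, one nitrogen and one oxygen, with C7 between the nitrogen and the oxygen. One product is ethene, `[CH2:6]=[CH2:3]`, built from C6 and C3. The other is the tertiary amine `C[N:9](C)[CH2:2][c:7]1ncco1`, where N9 bears no formal charge and C2 is a methylene group with the former H6 as its second hydrogen.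

As its zero a barrier has the reactant at its lowest located minimum; one level serves throughout, B3LYP-D3(BJ)/def2-SVP, and the energies are electronic; the geometries are those optimised in the gas phase, and a solvent model enters by single-point energies on them. For this step a barrier of 16.6 kcal/mol in the gas phase stands beside one of 22.2 kcal/mol in a conductor-like polarizable continuum model of acetonitrile, a shift of +5.6 kcal/mol with the change of medium. With 35 steps of this class counted, the barrier shifts by a median of +6.3 kcal/mol, in eight of ten steps by +4.5 kcal/mol to +7.9 kcal/mol; this step, itself counted, lies within that span. Should a further step of the class come up, the estimate of the barrier in the conductor-like model of acetonitrile is the value in the gas phase plus 6.3 kcal/mol, the margin being 1.8 kcal/mol (so far does the span reach from its median); the margin speaks of the shift alone and leaves open whether the continuum model is right. Worked through for this step, 16.6 kcal/mol plus 6.3 kcal/mol equals 22.9 kcal/mol; in the conductor-like model of acetonitrile the calculation finds 22.2 kcal/mol, and that leaves 0.7 kcal/mol, inside the margin; the barrier in the gas phase, left as it is, lies 5.6 kcal/mol from the value computed in the conductor-like model of acetonitrile. On the same geometries the more reliable ωB97M-V/def2-TZVP gives this step a gas-phase barrier of 26.2 kcal/mol.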